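`CC[N:7]([SiH3:4])[C:9](C)=[O:3]>>CC/[N:7]=[C:9](\C)[O:3][SiH3:4]`

`CC(C)(C)[N:7]([C:9](C)=[O:3])[SiH3:4]>>CC(C)(C)/[N:7]=[C:9](\C)[O:3][SiH3:4]`

One class holds both reactions shown: taken from left to right as drawn, either one is a 1,3-shift of a silyl group from nitrogen to oxygen.

The single change between the two reactions is the group on N7: an ethyl group in the ethyl member, a tert-butyl group in the tert-butyl member. On the left-hand side of each reaction, N7 carries the silyl silicon Si4 and is singly bonded to C9, and C9 bears O3 as a carbonyl oxygen. On the right-hand side stands an isomer in which Si4 is bonded to O3. The Si4-O3 bond is the new bond, and the Si4-N7 bond is lost. N7-C9 rises to a double bond, and C9-O3 drops to a single bond. On both sides the changed group stands directly on N7, an atom whose bonds change. The carbon attached to N7 bears one methyl group in the ethyl member and three in the tert-butyl member.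

Lower means more negative or less positive, and a lower member is named only where the two differ by more than 1.0 kcal/mol; the four reaction energies are computed at B3LYP-D3(BJ)/def2-SVP for the gas phase; structures are not part of the comparison: reactants and products are those of B3LYP-D3(BJ)/def2-SVP, and so are the harmonic frequencies; both reaction energies are defined alike: the difference between the reactant and the product, each at its lowest located minimum, with the left-hand side subtracted; each free energy is that of ideal gases at 1 atm and 298.15 K. The ethyl member's reaction energy in electronic energy amounts to 5.8 kcal/mol, the tert-butyl member's to -0.1 kcal/mol; the two differ by 5.9 kcal/mol, with the tert-butyl member the lower. The reaction energies in free energy are 4.5 kcal/mol (the ethyl member) and -1.4 kcal/mol (the tert-butyl member); the difference comes to 5.9 kcal/mol, and the lower value belongs to the tert-butyl member. The difference, the tert-butyl member's reaction energy less the ethyl member's, is what a formal exchange would cost or give: the tert-butyl member's reaction forwards together with the ethyl member's backwards. On going from electronic energy to free energy the reaction energy of the ethyl member shifts by -1.3 kcal/mol, the one of the tert-butyl member by -1.3 kcal/mol; the difference is -5.9 kcal/mol both times: unchanged to the tenth. In this class, where 216 pairs of 160 reactions are counted, the median shift of a reaction energy is 0.9 kcal/mol in size, the median change of a difference 0.5 kcal/mol; eight in ten differences change by 1.0 kcal/mol or less; a lower member is named in electronic energy in 95 pairs; in free energy that member stays lower in 66, gives way in none, and the call is too close in 29; this pair was itself counted. For a pair of the class that was not counted, take the difference in free energy to be its value in electronic energy: within 1.0 kcal/mol of that value eight times out of ten; of the 95 ranked pairs the ranking survives in 66; for a single reaction energy the median shift is 0.9 kcal/mol, above the difference's 0.5 kcal/mol yet under two times that; whether the harmonic treatment is right in itself, these counts do not say. The rule holds exactly here: the difference is the same to the tenth at both settings; the tert-butyl member stays the lower member, in electronic energy and in free energy.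

How often such an estimate holds was counted on some computed cases of the class; for further cases it may hold less often.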